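How high is the barrier of this step, and how much does that number depend on the level of theory I choose?

Let us take it slowly, from the structures. In `C[BH-:7](C)[N+:3](C(F)F)=[C:5](C)C>>C[B:7](C)[N:3](C(F)F)[CH:5](C)C` the bonds to be made and broken are these: H7-C5 forms and B7-H7 breaks. Look at the left side. B7 carries two methyl groups, H7 and N3: four bonds, with a formal negative charge on the boron. N3 bears the difluoromethyl group and the formal positive charge, and a double bond joins it to C5, which carries two methyl groups. On the right side both charges are gone: B7 has three bonds, C5 now holds the former H7, and C5-N3 drops to a single bond. B7 and C5 are both attached to N3, so H7 leaves one neighbour of N3 and arrives at the other. The step drawn here, read from left to right, is a hydride shift from boron to carbon in the Lewis adduct of a borane and an imine. The step starts from the Lewis adduct of the borane and the imine, and the B-N bond stays; the saddle point and the path are computed here for that adduct alone, in the gas phase.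

The saddle point and the minima on both sides were optimised at B3LYP-D3(BJ)/def2-SVP. Every other level in this answer is a single point on those geometries. Three questions are open. How high does the saddle point lie above the reactant? How far does that number differ from level to level? And what does each level give for the reaction energy?

The setting, unless another is named: electronic energy, B3LYP-D3(BJ)/def2-SVP, the gas phase, with a barrier measured from the reactant at its lowest located minimum. The saddle point of this step carries a barrier that comes to 20.7 kcal/mol above the reactant at its lowest located minimum, in electronic energy at B3LYP-D3(BJ)/def2-SVP in the gas phase. Now the single points, one functional and basis set after another. The calculation gives a barrier that comes to 21.5 kcal/mol above the reactant at its lowest located minimum, in electronic energy at B3LYP/def2-SVP//B3LYP-D3(BJ)/def2-SVP in the gas phase. Next comes a barrier that comes to 21.5 kcal/mol above the reactant at its lowest located minimum, in electronic energy at B3LYP-D3(BJ)/6-31G(d)//B3LYP-D3(BJ)/def2-SVP in the gas phase, and beside it stands a barrier that comes to 22.3 kcal/mol above the reactant at its lowest located minimum, in electronic energy at B3LYP/6-31G(d)//B3LYP-D3(BJ)/def2-SVP in the gas phase. The remaining two are a barrier that comes to 21.1 kcal/mol above the reactant at its lowest located minimum, in electronic energy at ωB97X-D/def2-SVP//B3LYP-D3(BJ)/def2-SVP in the gas phase and a barrier that comes to 21.4 kcal/mol above the reactant at its lowest located minimum, in electronic energy at ωB97M-V/def2-TZVP//B3LYP-D3(BJ)/def2-SVP in the gas phase.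

Now the other end of the path. The computed product lies at a reaction energy of -36.3 kcal/mol between the reactant and the product, each at its lowest located minimum, in electronic energy at B3LYP-D3(BJ)/def2-SVP in the gas phase. The single points add a reaction energy of -36.6 kcal/mol between the reactant and the product, each at its lowest located minimum, in electronic energy at B3LYP/def2-SVP//B3LYP-D3(BJ)/def2-SVP in the gas phase and a reaction energy of -35.2 kcal/mol between the reactant and the product, each at its lowest located minimum, in electronic energy at B3LYP-D3(BJ)/6-31G(d)//B3LYP-D3(BJ)/def2-SVP in the gas phase. Next stands a reaction energy of -35.4 kcal/mol between the reactant and the product, each at its lowest located minimum, in electronic energy at B3LYP/6-31G(d)//B3LYP-D3(BJ)/def2-SVP in the gas phase, together with a reaction energy of -38.9 kcal/mol between the reactant and the product, each at its lowest located minimum, in electronic energy at ωB97X-D/def2-SVP//B3LYP-D3(BJ)/def2-SVP in the gas phase. The list closes with a reaction energy of -36.4 kcal/mol between the reactant and the product, each at its lowest located minimum, in electronic energy at ωB97M-V/def2-TZVP//B3LYP-D3(BJ)/def2-SVP in the gas phase.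

That leaves your second question, taken in the same order of levels, each against the level of the geometry. In electronic energy in the gas phase, the change from B3LYP-D3(BJ)/def2-SVP to B3LYP/def2-SVP//B3LYP-D3(BJ)/def2-SVP moves the barrier, counted from the reactant at its lowest located minimum, by 0.8 kcal/mol: the two values count as about the same. Next, in electronic energy in the gas phase, the change from B3LYP-D3(BJ)/def2-SVP to B3LYP-D3(BJ)/6-31G(d)//B3LYP-D3(BJ)/def2-SVP moves the barrier, counted from the reactant at its lowest located minimum, by 0.8 kcal/mol: the two values count as about the same. Then, in electronic energy in the gas phase, the change from B3LYP-D3(BJ)/def2-SVP to B3LYP/6-31G(d)//B3LYP-D3(BJ)/def2-SVP raises the barrier, counted from the reactant at its lowest located minimum, by 1.6 kcal/mol. Turning to the remaining two, in electronic energy in the gas phase, the change from B3LYP-D3(BJ)/def2-SVP to ωB97X-D/def2-SVP//B3LYP-D3(BJ)/def2-SVP moves the barrier, counted from the reactant at its lowest located minimum, by 0.4 kcal/mol: the two values count as about the same. Finally, in electronic energy in the gas phase, the change from B3LYP-D3(BJ)/def2-SVP to ωB97M-V/def2-TZVP//B3LYP-D3(BJ)/def2-SVP moves the barrier, counted from the reactant at its lowest located minimum, by 0.7 kcal/mol: the two values count as about the same.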